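`C[CH2:1][O:4][N:3](N)[C:9](N)=O`

Let me look at the ring of atoms in which the bonds change. It has three members: C1, N3 and O4. I read the reactant, `C[CH2:1][O:4][N:3](N)[C:9](N)=O`. C1 is the methylene carbon of an ethyl group and is bonded to O4. O4 is bonded to N3. N3 also bears an amino group and the carbonyl carbon C9, which holds a second amino group.

Now the product, `C[CH2:1][N+:3](N)([O-:4])[C:9](N)=O`. The ethyl group stands on N3. So C1-N3 forms and C1-O4 breaks. The bond between N3 and O4 is drawn on both sides. N3 has four neighbours and a formal positive charge, O4 a formal negative charge. That is my bookkeeping: one carbon changes its partner, from one atom to the neighbouring atom.

What does the saddle point look like? How long are the two bonds to C1 there? The calculation gives lengths of 2.01 Å for C1-N3 and 2.03 Å for C1-O4 at the transition state.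

Lengths alone do not tell me how much bonding is left. I need bond orders, so I fix my terms: by bond order is meant the Wiberg bond order in the IAO basis, by charge the IAO charge, at B3LYP-D3(BJ)/def2-SVP on the data set's geometries. At the saddle point the calculation finds C1-N3 with a bond order of 0.35 at the transition state and C1-O4 with a bond order of 0.33.

How far has each bond come between its two sides? The calculation says that C1-N3 has made 38% of its change in bond order, and that C1-O4 has made 68% of its change in bond order. On which of the two is further along: at the transition state, C1-N3 is less advanced than C1-O4. How evenly do they change? The calculation gives a synchronicity of 0.71 at the transition state.

Where does the saddle point stand between the two sides? By the same measure, the two forming and breaking bonds have made 53% of their change in bond order on average at the transition state, and the saddle point is central.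

C1 holds on to both partners with partial bonds. Where does the charge sit? The calculation puts -0.59 e on O4 at the transition state and 0.01 e on C1.

The geometry is done. Now I ask how high the barrier is. My convention comes before any energy: barriers are counted from the reactant as the data set optimised it on its own; unless something else is named they are given in electronic energy, in the gas phase, at B3LYP-D3/TZVP. The energies are the RGD1 data set's own, at B3LYP-D3/TZVP; the set assigned the saddle point to this reaction with a trained classifier and reports no path followed from it at a DFT level; bond orders and charges are ours, at B3LYP-D3(BJ)/def2-SVP on the data set's geometries. For the forward direction the calculation gives a barrier of 69.2 kcal/mol in electronic energy at B3LYP-D3/TZVP in the gas phase (above the reactant as the data set optimised it on its own).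

How do the two sides compare? The calculation gives a reaction energy of 13.0 kcal/mol in electronic energy at B3LYP-D3/TZVP in the gas phase (between the molecules of the two sides, each as the data set optimised it on its own).

What does the way back cost? The calculation gives a 56.2 kcal/mol reverse barrier in electronic energy at B3LYP-D3/TZVP in the gas phase (above the product as the data set optimised it on its own).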